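A forecaster shown the two structures would first ask what ring they could close between them. The step as drawn is `Cl[C:5]#[N+:1][O-:4].O=C(OCc1ccccc1)[CH:7]=[CH2:3]>>O=C(OCc1ccccc1)[C@H:7]1[C:5](Cl)=[N:1][O:4][CH2:3]1`. The step drawn here, read from left to right, is a 1,3-dipolar cycloaddition of a nitrile oxide to an alkene. Partner A is `[O-:4][N+:1]#[C:5]Cl`, which bears N1, O4 and C5, and partner B is `[CH2:3]=[CH:7]C(=O)OCc1ccccc1`, which bears C3 and C7.

Partner A carries the chlorine on C5. C5 is triple-bonded to N1, which bears the formal positive charge, and N1 is bonded to O4, which bears the formal negative charge. Partner B has the ester group on C7, and C3 is the methylene end of its double bond. Two bonds form, C5-C7 and O4-C3, and they close a ring of five atoms that runs C7, C5, N1, O4, C3. C7-C3 drops to a single bond, and C5-N1 drops from a triple to a double bond. The path treated here is the s-trans one, with the oxygen of the non-reacting carbonyl group on the side of its bond to C7 away from the double bond C7-C3.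

The forecaster reasoned that the chlorine on C5 would make the dipole more electrophilic. It expected this to lower the barrier. For the lengths the forecaster argued that the carbon-oxygen bond would be the less formed of the two. It expected O4-C3 to be the longer partial bond and C5-C7 the shorter one. The forecaster concluded that both partial bonds would still be long at the saddle point. It inferred an early transition state from those lengths, and it thought a reasonably exothermic reaction would go with one.

In the calculation, the level is PBE0-D3(BJ)/def2-TZVP//B3LYP-D3(BJ)/def2-SVP in the gas phase and the energies are given in electronic energy, unless something else is named; a barrier is counted from the separated molecules. The path has a single stage. Between the two sides of the step lies a reaction energy in electronic energy between the separate, relaxed molecules of the two sides at PBE0-D3(BJ)/def2-TZVP//B3LYP-D3(BJ)/def2-SVP in the gas phase that comes to -55.3 kcal/mol. How high is the saddle point between them? With the saddle point and the minima on both sides kept as optimised at B3LYP-D3(BJ)/def2-SVP, the barrier in electronic energy above the separated molecules in the gas phase comes to 4.3 kcal/mol at M06-2X/6-31G(d), 8.4 kcal/mol at M06-2X/def2-TZVP and 3.6 kcal/mol at PBE0-D3(BJ)/def2-TZVP. The blind forecast of 10.5 kcal/mol for the barrier in electronic energy above the separated molecules at PBE0-D3(BJ)/def2-TZVP//B3LYP-D3(BJ)/def2-SVP in the gas phase came out 6.9 kcal/mol too high.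

What does the approach cost each partner? The electronic distortion energy of partner A at B3LYP-D3(BJ)/def2-SVP in the gas phase, 14.3 kcal/mol, is larger than that of partner B, 4.2 kcal/mol. Set against that cost stands an electronic interaction energy of -18.2 kcal/mol between the two distorted partners at the transition state at B3LYP-D3(BJ)/def2-SVP in the gas phase. The frontier orbitals come next. Partner A has the HOMO of partner A at -7.2 eV at B3LYP-D3(BJ)/def2-SVP and the LUMO of partner A at -0.3 eV at B3LYP-D3(BJ)/def2-SVP. Partner B has the HOMO of partner B at -7.0 eV at B3LYP-D3(BJ)/def2-SVP and the LUMO of partner B at -1.5 eV at B3LYP-D3(BJ)/def2-SVP. Across the two pairings, the gap from the HOMO of partner B to the LUMO of partner A at B3LYP-D3(BJ)/def2-SVP, 6.6 eV, is larger than the gap from the HOMO of partner A to the LUMO of partner B at B3LYP-D3(BJ)/def2-SVP, 5.7 eV.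

The geometry of the two new bonds can now be read. The path ends with a C5-C7 distance of 1.52 Å at the product end of the path, and the optimised saddle point has a C5-C7 distance of 2.30 Å at the transition state. The forecast of 2.22 Å for C5-C7 came out 0.08 Å too short, which counts as a hit. The other new bond closes the ring with an O4-C3 distance of 1.45 Å at the product end of the path, and the same saddle point shows an O4-C3 distance of 2.26 Å at the transition state. The forecast of 2.38 Å for O4-C3 came out 0.12 Å too long, which counts as a hit.

Electron counts give a second view of the same structure. By bond order is meant the Wiberg bond order in the IAO basis, by charge the IAO charge, at B3LYP-D3(BJ)/def2-SVP. In those terms, the bond order of C5-C7 at the transition state, 0.23, and that of O4-C3, 0.24, are about the same. Of the bonds already present in the reactants, the saddle point shows a bond order of 2.07 for C5-N1 at the transition state, a bond order of 1.62 for C7-C3 and a bond order of 1.40 for O4-N1. On O4 the path starts from a charge of -0.37 e on O4 at the reactant end of the path, and the saddle point has a charge of -0.29 e on O4 at the transition state. On C5 the path starts from a charge of -0.09 e on C5 at the reactant end of the path, and the saddle point has a charge of -0.05 e on C5 at the transition state.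

How far have the new bonds come? C5-C7 has made 24% of its change in bond order, and O4-C3 has made 26% of its change in bond order. On average the two forming bonds stand at 25% of their change in bond order, with a synchronicity of 0.97 at the transition state. O4-C3 and C5-C7 are about equally far along at the transition state. The blind forecast that the transition state would be early holds: the saddle point is early.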